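How high is the barrier in the step in front of you? Here it is, with the reacting atoms labelled: `[C@@H]12C(=O)CC[C@]13CC[C@H]([C@@]2(C)[C@@H](C[C@@](C=C)([C@@H](O)[C@@H]3C)C)OC(CSc1nc([c:6]c(n1)OC[CH:1]=[CH2:3])NC)=O)C>>C1(CC[C@]23[C@@H]1[C@]([C@H](C)CC3)(C)[C@@H](C[C@@](C=C)([C@@H](O)[C@@H]2C)C)OC(CSc1nc2[c:6]([C@@H:1]([CH2:3])CO2)c(NC)n1)=O)=O`.

What can you read off the drawing? C6 is a ring carbon that carries no hydrogen and holds the open valence. It sits in a six-membered ring with two nitrogens. One neighbour of C6 bears the methylamino group, and the other bears the oxygen of the allyl ether. From that oxygen, a methylene group leads to C1, and C1 is double-bonded to C3. The large polycyclic ester hangs on a sulfur at the ring carbon between the two nitrogens.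

Which bonds change? C1-C6 forms, and C3-C1 becomes single. No bond breaks as drawn. In the product, the open valence sits on C3, a methylene end.

The step is a closure of a five-membered ring by an aryl radical at an allyl group.

Now you can ask about the geometry. What happens to the double bond? The calculation shows a C3-C1 length of 1.32 Å at the path's reactant end, C3-C1 at 1.34 Å at the saddle point and C3-C1 at 1.48 Å at the product end.

And how far apart are the two carbons of the new bond? The saddle point of this step has a C1-C6 separation of 2.32 Å at the saddle point, and the new bond shows C1-C6 of length 1.51 Å at the path's product end.

Next come the energies. The neural network potential OrbMol v2 gave the energies and coordinates. For both numbers below, the zero is the reactant-side minimum, in gas-phase electronic energy.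

How large is the barrier, then? This ring closure faces a barrier of 1.5 kcal/mol. The path was traced from a single initial conformer.

And where does the step finish? The computation gives a -35.9 kcal/mol reaction energy between the two end minima. The potential approximates ωB97M-V/def2-TZVPD.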